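The bonds that have to be made and broken, named by their atom labels, are read off the drawn step `C[C@@H:8]1[CH:3]=[C:4](C(F)(F)F)[CH2:2][N:1]=[N:7]1>>C/[CH:8]=[CH:3]/[C:4](C(F)(F)F)=[CH2:2].[N:1]#[N:7]`. As drawn, from left to right, this step is a retro-Diels-Alder loss of dinitrogen from a 3,6-dihydropyridazine to a diene. The reactant `C[C@@H:8]1[CH:3]=[C:4](C(F)(F)F)[CH2:2][N:1]=[N:7]1` is a six-membered ring of four carbons and two nitrogens, in the order C8, C3, C4, C2, N1, N7, with N7 joined back to C8. The product side holds two molecules: the open-chain diene `[CH2:2]=[C:4](/[CH:3]=[CH:8]/C)C(F)(F)F` and dinitrogen `[N:1]#[N:7]`. Two bonds break, C8-N7 and C2-N1, and these are the two ring bonds that join carbon to nitrogen. No new bond links two atoms that are unbonded in the reactant. C8-C3 rises to a double bond and C4-C2 rises to a double bond, while C3-C4, drawn double in the ring, drops to a single bond. N1-N7, also drawn double in the ring, rises to a triple bond. C8 carries a methyl group and one hydrogen and is drawn as a stereocentre in the reactant; in the diene, that methyl group stands trans to C4 across C8-C3. C2 carries two hydrogens and becomes the methylene end of the diene. C3 carries one hydrogen, and C4 carries the trifluoromethyl group. A reaction energy is the difference between the separate, relaxed molecules of the two sides; only the level of the energy changes: the geometries are those of B3LYP-D3(BJ)/def2-SVP; the energies are electronic, in the gas phase. The reaction energy of this step is -31.0 kcal/mol at B3LYP-D3(BJ)/def2-SVP, -35.5 kcal/mol at ωB97M-V/def2-TZVP; that is a shift of -4.5 kcal/mol. Among the 345 steps counted for this class, the median shift is -5.0 kcal/mol, with eight of ten between -6.5 kcal/mol and -3.4 kcal/mol; this step is among those counted and lies inside that span. Given a further step of the class, the estimate of the reaction energy at ωB97M-V/def2-TZVP is the value at B3LYP-D3(BJ)/def2-SVP less 5.0 kcal/mol, with a margin of 1.6 kcal/mol (how far the span above reaches from its median); the margin tells how well the one level can stand in for the other in this class, not how accurate either is. For this step the rule yields -31.0 kcal/mol less 5.0 kcal/mol, that is -36.0 kcal/mol; the value computed at ωB97M-V/def2-TZVP is -35.5 kcal/mol; 0.5 kcal/mol apart, inside the margin.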